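What is the barrier of this step, and what does that number mean once its kind of energy and its starting point are named? The step as drawn is `C[N-:9][N+:5]#[C:1]C(F)(F)F.C[C:8](C1OCCO1)=[CH2:4]>>C[N:9]1[N:5]=[C:1](C(F)(F)F)[CH2:4][C@:8]1(C)C1OCCO1`. On the left, C1 carries the trifluoromethyl group, N9 carries a methyl group, and N5 stands between them. In the alkene, C4 is a methylene end, while C8 carries a methyl group and a dioxolane ring. As drawn, from left to right, this step is a 1,3-dipolar cycloaddition of a nitrile imine to an alkene. The new bonds are C1-C4 and N9-C8, and they close a ring of five atoms: N9, N5, C1, C4 and C8. C4-C8 drops to a single bond.

From the structures, the trifluoromethyl group should lower the acceptor orbital of the dipole and help its interaction with the alkene. The forecaster judged the dipole to be reactive, with a small energy gap to alkenes. The forecaster expected the two substituents on C8 to raise the barrier somewhat at the forming N9-C8 bond. The forecaster reasoned that a carbon-carbon pi bond and the formal triple-bond character of the dipole would be traded for two new sigma bonds and a carbon-nitrogen double bond. It expected a negative reaction energy tempered slightly by the quaternary centre at C8.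

Here the level is ωB97M-V/def2-TZVP//B3LYP-D3(BJ)/def2-SVP in the gas phase, energies are told in electronic energy and a barrier is measured from the separated molecules, save where something else is named. The climb to the saddle point comes out as a barrier of 5.3 kcal/mol at ωB97M-V/def2-TZVP//B3LYP-D3(BJ)/def2-SVP in the gas phase, in electronic energy, above the separated molecules. The blind forecast of 12.0 kcal/mol for the barrier in electronic energy above the separated molecules at ωB97M-V/def2-TZVP//B3LYP-D3(BJ)/def2-SVP in the gas phase came out 6.7 kcal/mol too high.

The first refinement of that energy brings a barrier of 5.8 kcal/mol at ωB97M-V/def2-TZVP//B3LYP-D3(BJ)/def2-SVP in the gas phase, in electronic energy with zero-point energy, above the separated molecules. The enthalpy of activation is the difference in enthalpy between the saddle point and the starting molecules, with the vibrational, rotational and translational heat terms included. For this quantity the calculation yields a barrier of 5.6 kcal/mol at ωB97M-V/def2-TZVP//B3LYP-D3(BJ)/def2-SVP in the gas phase, in enthalpy, above the separated molecules. At B3LYP-D3(BJ)/def2-SVP in the gas phase, enthalpy in place of electronic energy moves the barrier, counted from the separated molecules, by 0.3 kcal/mol: the two values count as about the same.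

The next kind of energy brings a barrier of 19.2 kcal/mol at ωB97M-V/def2-TZVP//B3LYP-D3(BJ)/def2-SVP in the gas phase, in free energy (harmonic, 1 atm), above the separated molecules. At B3LYP-D3(BJ)/def2-SVP in the gas phase, free energy (harmonic, 1 atm) in place of electronic energy raises the barrier, counted from the separated molecules, by 13.9 kcal/mol. The treatment of the low modes then gives a barrier of 19.8 kcal/mol at ωB97M-V/def2-TZVP//B3LYP-D3(BJ)/def2-SVP in the gas phase, in free energy (low modes after Grimme, 1 atm), above the separated molecules. The choice of standard state brings a barrier of 17.4 kcal/mol at ωB97M-V/def2-TZVP//B3LYP-D3(BJ)/def2-SVP in the gas phase, in free energy (harmonic, 1 M), above the separated molecules. Both refinements at once give a barrier of 17.9 kcal/mol at ωB97M-V/def2-TZVP//B3LYP-D3(BJ)/def2-SVP in the gas phase, in free energy (low modes after Grimme, 1 M), above the separated molecules.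

Every count so far began at the separated molecules. The two partners also form a complex at the reactant end of the path, and that minimum is a starting point of its own. Counted from there, the saddle point stands at a barrier of 11.7 kcal/mol at ωB97M-V/def2-TZVP//B3LYP-D3(BJ)/def2-SVP in the gas phase, in electronic energy, above the complex of the two partners. The same zero yields a barrier of 13.1 kcal/mol at ωB97M-V/def2-TZVP//B3LYP-D3(BJ)/def2-SVP in the gas phase, in free energy (harmonic, 1 M), above the complex of the two partners. Counted from the complex of the two partners the barrier in electronic energy at B3LYP-D3(BJ)/def2-SVP in the gas phase is 9.6 kcal/mol higher than counted from the separated molecules. The depth of the complex is no sharp number here: in a double-zeta basis close partners borrow each other's basis functions, and that lowers both the complex and the transition state by a few kcal/mol against the separated molecules.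

The last question is where the step leads. The path has a -70.3 kcal/mol reaction energy at ωB97M-V/def2-TZVP//B3LYP-D3(BJ)/def2-SVP in the gas phase, in electronic energy, between the minima at the two ends of the path. The path also shows a -63.4 kcal/mol reaction energy at B3LYP-D3(BJ)/def2-SVP in the gas phase, in electronic energy, between the minima at the two ends of the path. The step has a -76.8 kcal/mol reaction energy at ωB97M-V/def2-TZVP//B3LYP-D3(BJ)/def2-SVP in the gas phase, in electronic energy, between the separate, relaxed molecules of the two sides. The blind forecast of -47.0 kcal/mol for the reaction energy in electronic energy between the separate, relaxed molecules of the two sides at ωB97M-V/def2-TZVP//B3LYP-D3(BJ)/def2-SVP in the gas phase came out 29.8 kcal/mol too high.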